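Which groups sit on or next to the reacting atoms of this step, drawn as `C[C@@:5]1(c2cccc(Cl)c2)[CH:8]=[CH:4][O:1]1>>C/[C:5](c1cccc(Cl)c1)=[CH:8]/[CH:4]=[O:1]`?

The step drawn here, read from left to right, is a four-electron ring opening of a 2H-oxete.

C5 carries a methyl group and a chlorophenyl ring, with the chlorine meta to the ring carbon bonded to C5. C4 and C8 each bear one hydrogen and no other group. O1 bears no substituent. C5 is the one stereocentre of the reactant.

What are the two molecules? The reactant, `C[C@@]1(c2cccc(Cl)c2)C=CO1`, is a four-membered ring of three carbons and one oxygen, with a carbon-carbon double bond inside the ring. The product, `C/C(=C/C=O)c1cccc(Cl)c1`, is an open-chain aldehyde with a carbon-carbon double bond next to its carbonyl group.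

Which bonds are gone, and which are new? O1-C5 breaks, and this opens the ring. No two atoms that stand apart in the reactant become bonded. C8-C5 rises to a double bond, and O1-C4 rises to a double bond, which makes C4 the aldehyde carbon. C4-C8 drops to a single bond.

What does the product's drawing say about C5? It is now an alkene carbon and no longer a stereocentre. Across the new double bond, the methyl group is drawn trans to C4 and the chlorophenyl ring cis to it.

Geometries, harmonic frequencies and energies are all computed at B3LYP-D3(BJ)/def2-SVP in the gas phase; throughout this class one molecule becomes another; for both reaction energies the reactant side's energy is taken off the product side's: a difference between the reactant and the product, each at its lowest located minimum.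

In electronic energy the reaction energy is -28.3 kcal/mol, with zero-point energy -28.6 kcal/mol: this step's correction comes to -0.3 kcal/mol.

Zero-point energy is what vibrations hold even at absolute zero; the number of molecules stays the same, so no free motion is traded for vibration: the correction comes from vibrations that have grown stiffer or softer.

For the 14,077 computed steps of whatever class in which one molecule becomes another, the largest with 26 non-hydrogen atoms, around a median of 0.0 kcal/mol, four in five of the corrections lie from -0.9 kcal/mol to +1.8 kcal/mol; without a class to go by, the estimate is the electronic reaction energy itself, give or take 1.8 kcal/mol.

For the 319 steps counted in this class alone the correction has a median of -0.5 kcal/mol and spans -0.9 kcal/mol to -0.2 kcal/mol in four cases of five; this step's own correction lies inside that range.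

To estimate the reaction energy with zero-point energy of a further step of this class, take 0.5 kcal/mol off its electronic reaction energy and allow 0.4 kcal/mol, that range's farthest reach from its median; such a margin covers the correction alone and says nothing of how accurate either reaction energy is.

Worked on this step, the rule by the count of molecules keeps -28.3 kcal/mol; computed: -28.6 kcal/mol; 0.3 kcal/mol apart, inside the count's margin of 1.8 kcal/mol.

With the class's median instead, -28.3 kcal/mol less 0.5 kcal/mol makes -28.8 kcal/mol, 0.2 kcal/mol away from the computed -28.6 kcal/mol, inside the class's margin of 0.4 kcal/mol; here the class's rule comes nearer.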